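`CC(=O)/[CH:8]=[N+:1](/C)[O-:7].CO/[CH:3]=[CH:4]/C#N`

The bonds I have to make are C8-C3 and O7-C4, and the reaction as drawn is `CC(=O)/[CH:8]=[N+:1](/C)[O-:7].CO/[CH:3]=[CH:4]/C#N>>CO[C@@H:3]1[C@H:8](C(C)=O)[N:1](C)[O:7][C@H:4]1C#N`. No bond breaks in the drawing. C8-N1 drops to a single bond and C3-C4 drops to a single bond. As drawn, from left to right, this step is a 1,3-dipolar cycloaddition of a nitrone to an alkene.

The nitrone brings three atoms: C8, N1 and O7. The alkene brings two: C3 and C4. I place the groups next. C8 carries the acetyl group and a hydrogen. N1 carries the methyl group. C3 carries the methoxy group and a hydrogen. C4 carries the cyano group and a hydrogen. On the left N1 has the formal plus charge and O7 the formal minus charge. On the right both are neutral.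

The pairing is fixed by the drawing: C8 goes to C3, and O7 goes to C4. So the carbon with the methoxy group bonds to C8, and the carbon with the cyano group bonds to O7. The drawing closes a ring through C8, C3, C4, O7 and N1, and I count five atoms in it. Each group stays on its carbon from left to right. The transition state here is endo, with the cyano group as the reference group, and s-trans at the carbonyl group on C8.

Now I need terms for the numbers. Unless the sentence names something else, read every energy as electronic energy at B3LYP-D3(BJ)/def2-SVP in the gas phase and every barrier as measured from the complex of the two partners. By bond order is meant the Wiberg bond order in the IAO basis.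

I keep my eye on two atom pairs: C8 with C3, and O7 with C4. Once 2% of the stretch of the path in which the bonds change lies behind, the electronic energy at B3LYP-D3(BJ)/def2-SVP in the gas phase has come to 10.0 kcal/mol above the complex of the two partners; C8-C3 measures 2.70 Å (bond order 0.06), O7-C4 measures 2.50 Å (0.05).

Where does the transition state lie? The transition state is reached at 54% of the stretch of the path in which the bonds change.

How high is it? The calculation puts the climb at a barrier of 25.4 kcal/mol above the complex of the two partners, in electronic energy at B3LYP-D3(BJ)/def2-SVP in the gas phase. Beside it stands a barrier of 27.6 kcal/mol above the complex of the two partners, in electronic energy at ωB97M-V/def2-TZVP//B3LYP-D3(BJ)/def2-SVP in the gas phase.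

How far have the two forming bonds come there? At the transition state the two forming bonds stand, on average, at 46% of their change in bond order; under 40% counts as early and over 60% as late, so it is central; the per cent of the stretch measures something else, the place on the way. The path runs in one stage.

How do C8-C3 and O7-C4 stand past the transition state? Once 97% of the stretch of the path in which the bonds change lies behind, the electronic energy at B3LYP-D3(BJ)/def2-SVP in the gas phase has come to 3.1 kcal/mol above the complex of the two partners; C8-C3 measures 1.65 Å (bond order 0.88), O7-C4 measures 1.56 Å (0.86). The point at 97% of that stretch is not the path's end: its energy stands 6.5 kcal/mol above the minimum at the product end of the path. The calculation gives a reaction energy of -3.4 kcal/mol between the minima at the two ends of the path, in electronic energy at B3LYP-D3(BJ)/def2-SVP in the gas phase. With the geometries unchanged, a better level, ωB97M-V/def2-TZVP, gives this step a reaction energy of -13.4 kcal/mol.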